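Let us start with what the drawing tells us. The diene `Cl[C:9]1=[CH:2][CH:8]=[CH:3]C1` is a five-membered ring in which C9 carries a chlorine and C3 carries a hydrogen; each of the two is also joined to the ring's methylene carbon. The other molecule, `CNC(=O)[CH:7]=[CH2:4]`, has the methylamide group on C7, while C4 is a plain methylene end. In the product `CNC(=O)[C@H:7]1[C@:9]2(Cl)C[C@@H:3]([CH:8]=[CH:2]2)[CH2:4]1` two bonds form: C9-C7 is a new bond, and C3-C4 is a new bond. So the chlorine-bearing carbon ends up next to the amide-bearing carbon. Inside the diene, C9-C2 drops to a single bond, C8-C3 drops to a single bond, and C2-C8 rises to a double bond. In the alkene, C7-C4 drops to a single bond.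

At the saddle point the reacting atoms form a ring of six atoms, and the shape we found is endo, with the amide partner s-cis. We located that saddle point, and the minima on both sides, at B3LYP-D3(BJ)/def2-SVP. Every other level we write on the board is a single point on those geometries.

Now the open questions. How high is the barrier at the geometry's own level? What does each other level give for it?

One convention comes ahead of the energies: unless something else is named, an energy here is an electronic energy at B3LYP-D3(BJ)/def2-SVP in the gas phase, and a barrier is counted from the separated molecules. For this step we then obtain a 5.6 kcal/mol barrier in electronic energy above the separated molecules at B3LYP-D3(BJ)/def2-SVP in the gas phase, and beside it stands a -31.8 kcal/mol reaction energy in electronic energy between the separate, relaxed molecules of the two sides at B3LYP-D3(BJ)/def2-SVP in the gas phase.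

We begin with the dispersion term, which we switch off. On the same geometries the calculation yields a 17.2 kcal/mol barrier in electronic energy above the separated molecules at B3LYP/def2-SVP//B3LYP-D3(BJ)/def2-SVP in the gas phase. Put as a shift, at B3LYP-D3(BJ)/def2-SVP, in electronic energy, the D3(BJ) dispersion term lowers the barrier, counted from the separated molecules, by 11.6 kcal/mol.

Next we keep the dispersion term and exchange the basis set. That entry is a 5.8 kcal/mol barrier in electronic energy above the separated molecules at B3LYP-D3(BJ)/6-31G(d)//B3LYP-D3(BJ)/def2-SVP in the gas phase. As for the shift, in electronic energy in the gas phase, the change from B3LYP-D3(BJ)/def2-SVP to B3LYP-D3(BJ)/6-31G(d)//B3LYP-D3(BJ)/def2-SVP moves the barrier, counted from the separated molecules, by 0.2 kcal/mol, which counts as about the same.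

Then come the three remaining levels, one name after another. For the first of them, in electronic energy in the gas phase, the change from B3LYP-D3(BJ)/def2-SVP to PBE0-D3(BJ)/def2-TZVP//B3LYP-D3(BJ)/def2-SVP raises the barrier, counted from the separated molecules, by 1.5 kcal/mol. For the next one, in electronic energy in the gas phase, the change from B3LYP-D3(BJ)/def2-SVP to ωB97M-V/def2-TZVP//B3LYP-D3(BJ)/def2-SVP raises the barrier, counted from the separated molecules, by 6.2 kcal/mol. For the one after that, in electronic energy in the gas phase, the change from B3LYP-D3(BJ)/def2-SVP to ωB97X-D/6-311+G(d,p)//B3LYP-D3(BJ)/def2-SVP raises the barrier, counted from the separated molecules, by 6.8 kcal/mol. To close, we write the whole row across the board: on the geometries optimised at B3LYP-D3(BJ)/def2-SVP, the saddle point's and those of the minima on both sides, the barrier in electronic energy above the separated molecules in the gas phase comes to 5.6 kcal/mol at B3LYP-D3(BJ)/def2-SVP, 17.2 kcal/mol at B3LYP/def2-SVP, 5.8 kcal/mol at B3LYP-D3(BJ)/6-31G(d), 7.1 kcal/mol at PBE0-D3(BJ)/def2-TZVP, 11.8 kcal/mol at ωB97M-V/def2-TZVP and 12.4 kcal/mol at ωB97X-D/6-311+G(d,p).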